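What does swapping the dimethylcarbamoyl group for a pentafluorophenyl group do to the barrier of this ring closure?

Let us begin with what is drawn. Both reactions start from the same diene, `F/[CH:8]=[CH:1]/[CH:5]=[CH2:9]`, in which C8 carries the fluorine and C9 is the methylene end. The partner is an aldehyde, `CN(C)C(=O)C[CH:4]=[O:6]` in the dimethylcarbamoyl member and `Fc1c(F)c(F)c(C[CH:4]=[O:6])c(F)c1F` in the pentafluorophenyl member. Written out, the two reactions are `F/[CH:8]=[CH:1]/[CH:5]=[CH2:9].CN(C)C(=O)C[CH:4]=[O:6]>>CN(C)C(=O)C[C@@H:4]1[CH2:9][CH:5]=[CH:1][C@H:8](F)[O:6]1` and `F/[CH:8]=[CH:1]/[CH:5]=[CH2:9].Fc1c(F)c(F)c(C[CH:4]=[O:6])c(F)c1F>>Fc1c(F)c(F)c(C[C@H:4]2[CH2:9][CH:5]=[CH:1][C@@H:8](F)[O:6]2)c(F)c1F`. C9-C4 and C8-O6 form, and a ring of six atoms closes. C4-O6, C1-C8 and C5-C9 drop to single bonds, and C1-C5 rises to a double bond. C4 also carries a methylene carbon, and the varied group stands on that carbon. One carbon separates the varied group from C4, and no atom that gains a bond carries it.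

From the structures one would expect each group to reach the carbonyl through that methylene by induction and by contact at the transition state. The forecaster judged the dimethylamide to be a mild pull on the chain. The forecaster thought the five fluorines would drain their ring and make the aldehyde carbonyl a stronger electrophile. The forecaster pictured the flat fluorinated ring lying against the diene and gaining attraction there. The forecaster expected the pentafluorophenyl member to have the lower barrier, and it expected the methylene to damp the gap.

Unless the sentence names something else, read every energy as electronic energy at ωB97M-V/def2-TZVP on geometries from B3LYP-D3(BJ)/def2-SVP in the gas phase and every barrier as measured from the separated molecules. On the direction of the effect: the blind forecast that the pentafluorophenyl member would have the lower barrier does not hold: the barrier in electronic energy above the separated molecules at ωB97M-V/def2-TZVP//B3LYP-D3(BJ)/def2-SVP in the gas phase for the pentafluorophenyl member, 20.5 kcal/mol, is higher than that for the dimethylcarbamoyl member, 19.4 kcal/mol. The blind forecast of 1.5 kcal/mol for the gap by which the pentafluorophenyl member would lie below the other, both barriers taken in electronic energy above the separated molecules at ωB97M-V/def2-TZVP//B3LYP-D3(BJ)/def2-SVP in the gas phase, came out 2.6 kcal/mol too large. Set side by side, the barrier in electronic energy above the separated molecules at ωB97M-V/def2-TZVP//B3LYP-D3(BJ)/def2-SVP in the gas phase of the pentafluorophenyl member lies 1.1 kcal/mol above that of the dimethylcarbamoyl member.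

Now let us look inside each transition state. For what follows, the bond orders are of Wiberg's kind, in the IAO basis and the charges are IAO charges, at B3LYP-D3(BJ)/def2-SVP. Of the two new bonds, at the transition state of the dimethylcarbamoyl member, C9-C4 is further along than C8-O6. Likewise, C9-C4 is further along than C8-O6 at the transition state of the pentafluorophenyl member. The transition state is early in both members. The two members are about the same in the share of its change in bond order that C9-C4 has made, the share of its change in bond order that C8-O6 has made, the charge on C9, the charge on C8 and the charge on C4, all at the transition state. At the carbonyl oxygen, the optimised structures carry a charge of -0.49 e on O6 at the transition state of the dimethylcarbamoyl member and a charge of -0.47 e on O6 at the transition state of the pentafluorophenyl member.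

The step ends in the ring product. For the first partner pair, the calculation arrives at a reaction energy for the dimethylcarbamoyl member of -37.5 kcal/mol in electronic energy between the separate, relaxed molecules of the two sides at ωB97M-V/def2-TZVP//B3LYP-D3(BJ)/def2-SVP in the gas phase. Beside it stands a reaction energy for the pentafluorophenyl member of -36.5 kcal/mol in electronic energy between the separate, relaxed molecules of the two sides at ωB97M-V/def2-TZVP//B3LYP-D3(BJ)/def2-SVP in the gas phase. Finally, the barrier in electronic energy above the separated molecules at B3LYP-D3(BJ)/def2-SVP in the gas phase for the dimethylcarbamoyl member, 12.6 kcal/mol, is lower than that for the pentafluorophenyl member, 14.0 kcal/mol.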